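`C[CH:9]([CH3:5])[S@:7](C)=[N:8]C(=O)C#N`

S7 carries a methyl group, an isopropyl group bound through C9, and a double bond to N8. C9 carries two methyl groups, and one of them, C5, holds the hydrogen H5. N8 carries an acyl group whose carbonyl bears a cyano group. The step as drawn is `C[CH:9]([CH3:5])[S@:7](C)=[N:8]C(=O)C#N>>C[CH:9]=[CH2:5].C[S:7][NH:8]C(=O)C#N`. As drawn, from left to right, this step is a syn elimination of a sulfilimine over five centres, the nitrogen taking the beta hydrogen, giving an alkene and a sulfenamide. As drawn, H5-N8 forms, H5-C5 breaks and C9-S7 breaks, while C5-C9 rises to a double bond.

How hard should this be, looking only at those groups? The forecaster expected the cyanoformyl group on N8 to make that nitrogen a weaker internal base. It reasoned that this should raise the barrier. The forecaster thought that a weak C9-S7 bond should still ease the step. For the overall change, the forecaster reasoned that H5-C5 and C9-S7 would be traded for H5-N8 and a new carbon-carbon double bond. It expected the polar sulfur-nitrogen link to end as a weak single bond. The forecaster judged that the electronic energy alone should come out uphill.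

To put numbers on all this, energies are given in electronic energy at ωB97M-V/def2-TZVP//B3LYP-D3(BJ)/def2-SVP in the gas phase and a barrier is counted from the reactant at its lowest located minimum, unless something else is named. For the step itself the calculation finds a 34.6 kcal/mol barrier in electronic energy above the reactant at its lowest located minimum at ωB97M-V/def2-TZVP//B3LYP-D3(BJ)/def2-SVP in the gas phase. On the height of the climb, the blind forecast of 27.0 kcal/mol for the barrier in electronic energy above the reactant at its lowest located minimum at ωB97M-V/def2-TZVP//B3LYP-D3(BJ)/def2-SVP in the gas phase turned out 7.6 kcal/mol too low.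

That is the bare electronic energy, and a chemist can quote the same saddle point in other ways. Zero-point energy is the vibrational energy that a molecule keeps even in its lowest state. Counting that term, the climb comes to a 30.6 kcal/mol barrier in electronic energy with zero-point energy above the reactant at its lowest located minimum at ωB97M-V/def2-TZVP//B3LYP-D3(BJ)/def2-SVP in the gas phase. In enthalpy the same saddle point shows a 30.6 kcal/mol barrier in enthalpy above the reactant at its lowest located minimum at ωB97M-V/def2-TZVP//B3LYP-D3(BJ)/def2-SVP in the gas phase. Free energy brings a 30.4 kcal/mol barrier in free energy (harmonic, 1 atm) above the reactant at its lowest located minimum at ωB97M-V/def2-TZVP//B3LYP-D3(BJ)/def2-SVP in the gas phase. Treating the low modes after Grimme brings a 30.5 kcal/mol barrier in free energy (low modes after Grimme, 1 atm) above the reactant at its lowest located minimum at ωB97M-V/def2-TZVP//B3LYP-D3(BJ)/def2-SVP in the gas phase. Changing the standard state in the harmonic treatment brings a 30.4 kcal/mol barrier in free energy (harmonic, 1 M) above the reactant at its lowest located minimum at ωB97M-V/def2-TZVP//B3LYP-D3(BJ)/def2-SVP in the gas phase. The same change in the Grimme treatment brings a 30.5 kcal/mol barrier in free energy (low modes after Grimme, 1 M) above the reactant at its lowest located minimum at ωB97M-V/def2-TZVP//B3LYP-D3(BJ)/def2-SVP in the gas phase.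

Now keep the structures and change the method. One set of structures, the saddle point and the minima on both sides as optimised at B3LYP-D3(BJ)/def2-SVP, gives a barrier in electronic energy above the reactant at its lowest located minimum in the gas phase of 23.4 kcal/mol at B3LYP-D3(BJ)/def2-SVP, 30.6 kcal/mol at M06-2X/6-311+G(d,p), 31.9 kcal/mol at M06-2X/6-31G(d), 33.5 kcal/mol at ωB97X-D/def2-TZVP and 34.6 kcal/mol at ωB97M-V/def2-TZVP. Those values can also be read as shifts from the method that made the geometries. Set against B3LYP-D3(BJ)/def2-SVP, M06-2X/6-311+G(d,p)//B3LYP-D3(BJ)/def2-SVP raises the barrier, counted from the reactant at its lowest located minimum, by 7.2 kcal/mol; both barriers are in electronic energy in the gas phase. Set against B3LYP-D3(BJ)/def2-SVP, M06-2X/6-31G(d)//B3LYP-D3(BJ)/def2-SVP raises the barrier, counted from the reactant at its lowest located minimum, by 8.5 kcal/mol; both barriers are in electronic energy in the gas phase. Set against B3LYP-D3(BJ)/def2-SVP, ωB97X-D/def2-TZVP//B3LYP-D3(BJ)/def2-SVP raises the barrier, counted from the reactant at its lowest located minimum, by 10.1 kcal/mol; both barriers are in electronic energy in the gas phase.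

Where does the step lead? The path closes on a reaction energy that comes to 1.0 kcal/mol in electronic energy between the minima at the two ends of the path at ωB97M-V/def2-TZVP//B3LYP-D3(BJ)/def2-SVP in the gas phase. The method of the geometries shows a reaction energy that comes to -5.2 kcal/mol in electronic energy between the minima at the two ends of the path at B3LYP-D3(BJ)/def2-SVP in the gas phase. The separated products show a reaction energy that comes to 6.6 kcal/mol in electronic energy between the separate, relaxed molecules of the two sides at ωB97M-V/def2-TZVP//B3LYP-D3(BJ)/def2-SVP in the gas phase. The blind forecast of 4.0 kcal/mol for the reaction energy in electronic energy between the separate, relaxed molecules of the two sides at ωB97M-V/def2-TZVP//B3LYP-D3(BJ)/def2-SVP in the gas phase turned out 2.6 kcal/mol too low.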